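Look at the two ketones as drawn, `COc1cccc([C:4](=[O:6])C(F)(F)F)c1` and `[O:6]=[C:4](C1CCCC1)C(F)(F)F`. Each has a trifluoromethyl group on the carbonyl carbon C4. The other group on C4 is what changes: 3-methoxyphenyl in one member, cyclopentyl in the other. In the 3-methoxyphenyl group, the methoxy group stands meta to the ring carbon joined to C4. The change sits directly on C4, an atom that gains a bond in this step. Both ketones meet the same partner, `[BH3-][NH3+]`, with hydrogens on boron and on nitrogen. The aryl case, with its labels, is `[BH3-:1][NH3+:8].COc1cccc([C:4](C(F)(F)F)=[O:6])c1>>[BH2:1][NH2:8].COc1cccc([C@@H:4](C(F)(F)F)[OH:6])c1`. The cyclopentyl case carries the same labels. H1 goes from B1 to C4, and H8 goes from N8 to O6. H1-C4 and H8-O6 form, while B1-H1 and H8-N8 break.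

From the structures, the forecaster reasoned that the aryl carbonyl would start out conjugated with the ring. It expected that conjugation to be lost as H1 reached C4 and that carbon bent toward its shape in the alcohol. The forecaster thought the meta methoxy group would do little to change this. The forecaster argued that the cyclopentyl ketone would have no such conjugation to lose. The forecaster reasoned that the aryl ring might offer weak attractive contacts with the partner at the transition state. It judged that the loss of conjugation should outweigh these contacts. The forecaster concluded that the cyclopentyl ketone should have the lower barrier, and it judged how wide the gap would be.

What follows is electronic energy at ωB97M-V/def2-TZVP on geometries from B3LYP-D3(BJ)/def2-SVP in the gas phase wherever nothing else is named, with each barrier counted from the separated molecules. On the two barriers, the blind forecast that the cyclopentyl member would have the lower barrier holds: the barrier in electronic energy above the separated molecules at ωB97M-V/def2-TZVP//B3LYP-D3(BJ)/def2-SVP in the gas phase for the cyclopentyl member, -0.1 kcal/mol, is lower than that for the 3-methoxyphenyl member, 2.9 kcal/mol. The blind forecast of 1.5 kcal/mol for the gap by which the cyclopentyl member would lie below the other, both barriers taken in electronic energy above the separated molecules at ωB97M-V/def2-TZVP//B3LYP-D3(BJ)/def2-SVP in the gas phase, came out 1.5 kcal/mol too small, which counts as a hit. Going from the 3-methoxyphenyl member to the cyclopentyl member, the barrier in electronic energy above the separated molecules at ωB97M-V/def2-TZVP//B3LYP-D3(BJ)/def2-SVP in the gas phase of the cyclopentyl member lies 3.0 kcal/mol below that of the 3-methoxyphenyl member.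

Now the transition states themselves. The bond orders are of Wiberg's kind, in the IAO basis, at B3LYP-D3(BJ)/def2-SVP. The transition state is early in both members. The changed group sits on C4, and the bond to start with is H1-C4. At the transition state of the 3-methoxyphenyl member, H1-C4 is further along than H8-N8, and at the transition state of the cyclopentyl member, H1-C4 is further along than H8-N8. The boron end of the same hydrogen comes next. B1-H1 is further along than H8-N8 at the transition state of the 3-methoxyphenyl member, and B1-H1 is further along than H8-N8 at the transition state of the cyclopentyl member. Set against the oxygen end of the other hydrogen, B1-H1 is further along than H8-O6 at the transition state of the 3-methoxyphenyl member, and B1-H1 is further along than H8-O6 at the transition state of the cyclopentyl member. Looking at H1 itself, at the transition state of the cyclopentyl member, B1-H1 and H1-C4 are about equally far along.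

The other hydrogen, H8, is on its way from N8 to O6. At the transition state of the 3-methoxyphenyl member, H8-O6 and H8-N8 are about equally far along, and at the transition state of the cyclopentyl member, H8-O6 and H8-N8 are about equally far along. Setting the two members side by side, the two members are about the same in the H8-O6 distance, the H1-C4 distance, the H8-N8 distance, the B1-H1 distance, the mean share of their change in bond order that the four forming and breaking bonds have made and the synchronicity, all at the transition state.

Where the step ends, the calculation has it that the reaction energy in electronic energy between the separate, relaxed molecules of the two sides at ωB97M-V/def2-TZVP//B3LYP-D3(BJ)/def2-SVP in the gas phase for the 3-methoxyphenyl member, -26.6 kcal/mol, is higher than that for the cyclopentyl member, -28.2 kcal/mol. Finally, on the computed barriers once more, the barrier in electronic energy above the separated molecules at B3LYP-D3(BJ)/def2-SVP in the gas phase for the 3-methoxyphenyl member, -3.0 kcal/mol, is higher than that for the cyclopentyl member, -6.5 kcal/mol.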